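The bonds to make and change in `N[C:5](N)=[N:3]O.C/[CH:9]=[CH:6]\N>>C[C@@H:9]1[C:5](N)(N)[N:3](O)[C@@H:6]1N` are C9-C5, C6-N3, C6-C9 and C5-N3. A carbon-carbon bond forms, a carbon-nitrogen bond forms, a carbon-carbon double bond becomes a single bond and a carbon-nitrogen double bond becomes a single bond: this pattern the step shares with the other members of its class, steps that start from two molecules, all from a public data set, all recomputed alike. In the steps of one class the same bonds change and the same ones share an atom; the members have at most 10 non-hydrogen atoms. One partner, `N[C:5](N)=[N:3]O`, is hydroxyguanidine. Its C5 carries two amino groups and is double-bonded to N3, and N3 carries a hydroxyl group and no hydrogen. The other partner, `C/[CH:9]=[CH:6]\N`, is a small enamine, a propene with an amino group on the end of its double bond. In it C9 carries a methyl group and one hydrogen, C6 carries the amino group and one hydrogen, and the drawing sets the methyl and amino groups cis across the C6-C9 double bond. C9-C5 forms and C6-N3 forms, so each partner is tied to the other at both of its reacting atoms. C6-C9 drops to a single bond, and C5-N3 drops to a single bond. The product `C[C@H:9]1[C@@H:6](N)[N:3](O)[C:5]1(N)N`, an azetidine, has a new four-membered ring of C5, N3, C6 and C9. In it C5 is a saturated carbon with two amino groups, N3 is a ring nitrogen with a hydroxyl group, and C6 and C9 are drawn as defined stereocentres. Electronic energies in the gas phase, barriers from the separated molecules; both levels on geometries from B3LYP-D3(BJ)/def2-SVP. This step's barrier is 54.8 kcal/mol at M06-2X/def2-TZVP and 53.4 kcal/mol at ωB97M-V/def2-TZVP: it moves by -1.4 kcal/mol. For that change the class's median is -1.0 kcal/mol over 85 steps computed alike; eight of ten lie between -2.0 kcal/mol and -0.4 kcal/mol; this step lies inside that span. What carries over to a next step computed alike is the barrier at M06-2X/def2-TZVP plus the class's median, with an allowance of 1.0 kcal/mol, as an estimate of the barrier at ωB97M-V/def2-TZVP: of the steps counted, eight of ten or more bear that out. Taken as it is, this step's barrier at M06-2X/def2-TZVP misses the one at ωB97M-V/def2-TZVP by 1.4 kcal/mol; once the median is added the distance is 0.4 kcal/mol (the sum: 53.8 kcal/mol): within the allowance. This step is itself among the 85 steps counted.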